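`CC[C:1](C)=[N+:4]=[N-:8].[CH:3]#[CH:7]`

What changes, atom by atom, when this diazo compound meets the alkyne?

Start with the groups at the reacting atoms: C1 carries a methyl and an ethyl group, while C3 and C7 each carry one hydrogen. Here is the step as drawn: `CC[C:1](C)=[N+:4]=[N-:8].[CH:3]#[CH:7]>>CC[C@@:1]1(C)[N:4]=[N:8][CH:7]=[CH:3]1`.

The step drawn here, read from left to right, is a 1,3-dipolar cycloaddition of a diazo compound to an alkyne.

On the left stands `CC[C:1](C)=[N+:4]=[N-:8]`, where C1 is double-bonded to N4; N4 bears a formal positive charge and the terminal N8 a formal negative one. Its partner is `[CH:3]#[CH:7]`, with a triple bond between C3 and C7. On the right stands a single molecule, `CC[C@:1]1(C)[CH:3]=[CH:7][N:8]=[N:4]1`, whose five-membered ring runs C1, N4, N8, C7, C3. Two bonds form: C1-C3 and N8-C7. No pair of atoms comes apart. C1-N4 drops to a single bond, and C3-C7 is now a double bond. N4 and N8 carry no formal charge in the ring. C1 now bears four different groups, methyl, ethyl, N4 and C3, and is drawn with one configuration.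

The energies are electronic, in the gas phase; a reaction energy is the difference between the separate, relaxed molecules of the two sides; one set of geometries, optimised at B3LYP-D3(BJ)/def2-SVP, serves both levels.

The reaction energy of this step is -55.5 kcal/mol at M06-2X/def2-TZVP, -59.9 kcal/mol at ωB97M-V/def2-TZVP: a shift of -4.4 kcal/mol.

Over 479 counted steps of this class, the shift has its median at -5.3 kcal/mol; -6.2 kcal/mol to -4.4 kcal/mol holds eight of ten; this step is among those counted and lies at the upper end of that span.

Given a further step of the class, take 5.3 kcal/mol off its reaction energy at M06-2X/def2-TZVP to estimate the one at ωB97M-V/def2-TZVP, allowing 0.9 kcal/mol (how far the span above reaches from its median); it is the shift's spread that the margin measures: how near either level comes to the true value is another matter.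

For this step the rule yields -55.5 kcal/mol less 5.3 kcal/mol, that is -60.8 kcal/mol; the calculation at ωB97M-V/def2-TZVP has -59.9 kcal/mol; the difference, 0.9 kcal/mol, is inside the margin.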